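`C[C:4]1(C)[C:1](=O)[O:6][C@H:9]1c1ccc([N+](=O)[O-])cc1>>C[C:4](C)=[CH:9]c1ccc([N+](=O)[O-])cc1.O=[C:1]=[O:6]`

`C[C:4]1(C)[C:1](=O)[O:6][C@@H:9]1c1ccoc1>>C[C:4](C)=[CH:9]c1ccoc1.O=[C:1]=[O:6]`

Each of the two reactions drawn here, read from left to right, is a loss of carbon dioxide from a beta-lactone ([2+2] cycloreversion to an alkene).

One thing differs between the two drawings: the aromatic group on C9. In the 4-nitrophenyl member that group is a benzene ring with a nitro group on the ring carbon opposite the one attached to C9. In the 3-furyl member it is a five-membered furan ring, attached through a ring carbon that has no bond to the ring oxygen. Everything else in the two starting materials is the same. Each is a four-membered lactone. The ring runs from C1 to O6, on to C9, on to C4 and back to C1. C1 is the carbonyl carbon, with its double-bonded oxygen outside the ring. C4 bears two methyl groups. C9 bears one hydrogen and the aromatic group. In both reactions two ring bonds break, C4-C1 and C9-O6, and no bond forms between atoms that were unbonded. C4-C9 rises to a double bond, and O6-C1 rises to a double bond. The changed group therefore sits directly on a reacting atom, C9. Each reaction gives two products. One is carbon dioxide, built from C1, O6 and the carbonyl oxygen. The other is an alkene with two methyl groups on C4 and, on C9, one hydrogen and the aromatic group.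

All barriers here come from one level, B3LYP-D3(BJ)/def2-SVP, in the gas phase; a barrier means, for both members, the height above the reactant at its lowest located minimum; both kinds of energy rest on the geometries computed at B3LYP-D3(BJ)/def2-SVP, and the harmonic frequencies are computed there too; two barriers that lie 1.0 kcal/mol or less apart count as too close to call; 298.15 K and 1 atm, ideal gas, are the conditions of the free energies.

The 4-nitrophenyl member comes to a barrier of 39.2 kcal/mol in electronic energy, the 3-furyl member to one of 32.6 kcal/mol; the 3-furyl member's is the lower by 6.6 kcal/mol.

For the 4-nitrophenyl member the barrier in free energy is 35.8 kcal/mol, for the 3-furyl member it is 30.3 kcal/mol; between the two lies a gap of 5.5 kcal/mol, the 3-furyl member being the lower.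

Between electronic energy and free energy the two barriers move by -3.4 kcal/mol (the 4-nitrophenyl member) and -2.3 kcal/mol (the 3-furyl member); the gap between the two, counted as the 3-furyl member's barrier less the 4-nitrophenyl member's, changes from -6.6 kcal/mol to -5.5 kcal/mol, by 1.1 kcal/mol.

Taking the counted pairs of the class together, 196 pairs of 106 reactions, barriers move by 3.1 kcal/mol in the median, gaps by 0.3 kcal/mol, each taken without its sign; in eight of ten pairs the gap moves by 0.7 kcal/mol at most; 151 of the pairs have a gap that is called in electronic energy: in free energy the order is kept in 142 of these, turned round in none and too close to call in 9; the count takes in this pair too.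

When a further pair of the class is taken up, what the gap is in electronic energy serves as the estimate in free energy, and eight of ten stay within 0.7 kcal/mol of that; against a gap's 0.3 kcal/mol, a barrier's own median move is 3.1 kcal/mol: twice as much or more; these numbers are on the change of the kind of energy alone, not on how true the harmonic treatment is.

For this pair the gap's move is 1.1 kcal/mol: beyond the 0.7 kcal/mol that covers eight cases of ten; and the order stands: the lower barrier is the 3-furyl member's in electronic energy and in free energy.

How often such an estimate holds was counted on some computed cases of the class; for further cases it may hold less often.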